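Two dienes are drawn, `[CH2:4]=[CH:2][C:9](=[CH2:5])S(C)(=O)=O` and `[CH2:4]=[CH:2][C:9](=[CH2:5])C(F)(F)F`, and each meets the same partner, `[CH2:6]=[CH:7]C=O`. They differ in one group on C9: methylsulfonyl in the one, trifluoromethyl in the other. C9 forms no new bond of its own, but it is joined directly to C5 and to C2. C5 is one end of the diene and C4 the other; C5-C7 and C4-C6 are the two bonds that form, closing a six-membered ring. C2-C9 rises to a double bond, while C4-C2, C9-C5 and C6-C7 each drop to a single bond. The varied group stands next to an atom that gains a new bond. The paths compared are the exo ones, with the aldehyde carbonyl s-cis to the C6-C7 double bond and with six reacting atoms in the ring at the transition state.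

From the structures alone, the forecaster reasoned that both groups would pull density out of the diene, and it judged that this would work against the pairing with an electron-poor dienophile. The forecaster argued that the methylsulfonyl group would withdraw by induction and by conjugation with the double bond between C9 and C5. That conjugation should lower the occupied frontier level of the diene and should drain density from C5. The forecaster expected the trifluoromethyl group to withdraw essentially through the sigma framework alone, and it expected more pi density to stay at C5. It also pictured the sulfonyl oxygens adding repulsion near the forming C5-C7 bond, while the compact trifluoromethyl group should interfere less. The trifluoromethyl member should then have the lower barrier, and the forecaster guessed a definite margin for the gap.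

The level is ωB97M-V/def2-TZVP//B3LYP-D3(BJ)/def2-SVP in the gas phase and the energies are given in electronic energy, unless something else is named; a barrier is counted from the separated molecules. For the order of the two members, the blind forecast that the trifluoromethyl member would have the lower barrier does not hold: the barrier in electronic energy above the separated molecules at ωB97M-V/def2-TZVP//B3LYP-D3(BJ)/def2-SVP in the gas phase for the trifluoromethyl member, 15.8 kcal/mol, is higher than that for the methylsulfonyl member, 14.3 kcal/mol. The blind forecast of 1.5 kcal/mol for the gap by which the trifluoromethyl member would lie below the other, both barriers taken in electronic energy above the separated molecules at ωB97M-V/def2-TZVP//B3LYP-D3(BJ)/def2-SVP in the gas phase, came out 3.0 kcal/mol too large. Member against member, the barrier in electronic energy above the separated molecules at ωB97M-V/def2-TZVP//B3LYP-D3(BJ)/def2-SVP in the gas phase of the trifluoromethyl member lies 1.5 kcal/mol above that of the methylsulfonyl member.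

What of the transition states themselves? The bond to ask about next is C5-C7, which forms at the carbon joined to C9, and then C4-C6 at the other end of the diene. The charges are IAO charges and the bond orders are of Wiberg's kind, in the IAO basis, at B3LYP-D3(BJ)/def2-SVP. For these two bonds and their four carbons, the two members are about the same in the mean share of their change in bond order that the two forming bonds have made, the charge on C4, the charge on C5, the charge on C6, the charge on C7 and the synchronicity, all at the transition state. The transition state is early in both members.

The methylsulfonyl member closes to `CS(=O)(=O)C1=CCC[C@@H](C=O)C1` and the trifluoromethyl member to `O=C[C@@H]1CCC=C(C(F)(F)F)C1`. For the whole step, the reaction energy in electronic energy between the separate, relaxed molecules of the two sides at ωB97M-V/def2-TZVP//B3LYP-D3(BJ)/def2-SVP in the gas phase for the trifluoromethyl member, -48.9 kcal/mol, is higher than that for the methylsulfonyl member, -50.5 kcal/mol. Read once more on the geometries themselves, the barrier in electronic energy above the separated molecules at B3LYP-D3(BJ)/def2-SVP in the gas phase for the methylsulfonyl member, 7.7 kcal/mol, is lower than that for the trifluoromethyl member, 8.9 kcal/mol.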